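The nitro member is drawn as `C/[N+:5]([CH2-:7])=[CH:9]\C#N.C/[CH:6]=[CH:4]/[N+](=O)[O-]>>C[N:5]1[CH2:7][C@@H:6](C)[C@H:4]([N+](=O)[O-])[C@H:9]1C#N`, and the formyl member as `C/[N+:5]([CH2-:7])=[CH:9]\C#N.C/[CH:6]=[CH:4]/C=O>>C[N:5]1[CH2:7][C@@H:6](C)[C@H:4](C=O)[C@H:9]1C#N`. The pair shown is made of two reactions of a single class: each time, from left to right as drawn, a 1,3-dipolar cycloaddition of an azomethine ylide to an alkene.

Both members start from the same ylide on the left-hand side: N5 carries a methyl group and is bonded to the methylene end C7 and to C9, and C9 carries a cyano group. N5 bears a positive formal charge and C7 a negative one. The partner of the ylide in each reaction is an alkene with a double bond between C4 and C6 and a methyl group on C6. The right-hand side of each reaction holds one molecule, a five-membered ring of N5, C7, C6, C4 and C9. Two bonds form: C9-C4 and C7-C6. C4-C6 drops to a single bond, and the carbon-nitrogen double bond of the ylide is a single bond in the ring. No link between two atoms is gone, and the formal charges on N5 and C7 are gone. The one group that is changed stands on C4: a nitro group in the nitro member, a formyl group in the formyl member. On both sides of each reaction it sits directly on C4, an atom of the new bond C9-C4.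

The structures of reactants and products were optimised once, at B3LYP-D3(BJ)/def2-SVP, and both levels use them; lower means more negative or less positive, and a lower member is named only where the two differ by more than 1.0 kcal/mol; what is compared throughout is the electronic reaction energy in the gas phase; one definition serves both members: right-hand side less left-hand side, taken between the separate, relaxed molecules of the two sides. For the reaction energy at B3LYP/def2-SVP the calculation returns -47.5 kcal/mol for the nitro member and -44.2 kcal/mol for the formyl member: a difference of 3.3 kcal/mol, and the nitro member lies lower. The nitro member's reaction energy at B3LYP-D3(BJ)/def2-SVP amounts to -56.0 kcal/mol, the formyl member's to -52.6 kcal/mol; the two differ by 3.4 kcal/mol, with the nitro member the lower. Subtracting the nitro member's reaction energy from the formyl member's gives the energy of a formal exchange: the formyl member's reaction forwards, the nitro member's backwards. Putting B3LYP-D3(BJ)/def2-SVP in place of B3LYP/def2-SVP shifts the nitro member's reaction energy by -8.5 kcal/mol and the formyl member's by -8.4 kcal/mol: the difference goes from +3.3 kcal/mol to +3.4 kcal/mol, a change of 0.1 kcal/mol. From 487 reactions of this class 603 pairs were formed and counted: the median sizes are 7.7 kcal/mol for the shift of a reaction energy and 0.8 kcal/mol for the change of a difference; in eight pairs out of ten the change stays at 1.4 kcal/mol or less; of 487 pairs with a lower member at B3LYP/def2-SVP, that member is still the lower at B3LYP-D3(BJ)/def2-SVP in 442, the other one in 2, and the call is too close in 43; this pair is one of the pairs counted for the class. In the case of one more pair from this class, the difference at B3LYP/def2-SVP serves as the estimate at B3LYP-D3(BJ)/def2-SVP, to within 1.4 kcal/mol eight times out of ten; of the 487 ranked pairs the ranking survives in 442; a difference changes by 0.8 kcal/mol in the median, a reaction energy on its own shifts by 7.7 kcal/mol: at least twice as much; agreement between the two settings is counted; the accuracy of either level is a separate matter. In this pair the difference changes by 0.1 kcal/mol, within the rule's 1.4 kcal/mol; and the nitro member keeps the lower reaction energy from B3LYP/def2-SVP to B3LYP-D3(BJ)/def2-SVP.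

How often such an estimate holds was counted on some computed cases of the class; for further cases it may hold less often.

On the same geometries the more reliable ωB97M-V/def2-TZVP gives reaction energies of -63.6 kcal/mol for the nitro member and -60.9 kcal/mol for the formyl member.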